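The ring in which the bonds change has five atoms, three nitrogens from one molecule and two carbons from the other: `CC[N:1]=[N+:6]=[N-:7].C[C:4](C(=O)C(F)(F)F)=[CH2:9]>>CC[N:1]1[N:6]=[N:7][CH2:9][C@:4]1(C)C(=O)C(F)(F)F`. One molecule is ethyl azide, a chain of N1, N6 and N7 with the ethyl group on N1, a formal plus charge on N6 and a formal minus charge on N7. The other is an alkene with a double bond between C4 and C9. C9 is a bare methylene end. C4 carries a methyl group and a carbonyl group, and that carbonyl carbon bears a trifluoromethyl group. At the transition state the carbonyl group on C4 is s-trans. Two bonds form across the two ends of the azide chain: N1-C4 joins the substituted nitrogen to the substituted alkene carbon, and N7-C9 joins the end nitrogen to the methylene. C4-C9 drops to a single bond, and N1-N6 drops to a single bond. The product holds a new five-membered ring. In it N6 and N7 carry no formal charge, and C4 is a stereocentre. Of this reaction's class 31 reactions are computed by us and summarised on a card (the numbers of one class's reactions, counted together); each is, as drawn, a 1,3-dipolar cycloaddition of an azide to an alkene; without exception they pair an azide with 1,1-dicyanoethene or a 1,1-disubstituted alkene; of each the card counts the path that bonds the substituted carbon of the alkene to the substituted nitrogen of the azide. Measured from the separated molecules, every barrier here is an electronic energy at ωB97M-V/def2-TZVP//B3LYP-D3(BJ)/def2-SVP in the gas phase. The card's barriers have a median of 17.8 kcal/mol; eight of ten lie between 16.0 kcal/mol and 20.4 kcal/mol. With each member left out in turn, the median of the others misses its barrier by 1.3 kcal/mol on the mean and comes within two kcal/mol for 77% of them. The other members' median gives this reaction 17.8 kcal/mol. 16.7 kcal/mol is the barrier from this reaction's own calculation. Of the card's barriers eight in ten fill a range, and this one lies inside it. The estimate came out 1.1 kcal/mol too high, a miss about as large as the card's mean error of 1.3 kcal/mol. At the saddle point, for N1-C4 eight of ten of the card's reactions have 2.17 Å to 2.32 Å, the card estimates 2.21 Å, and the calculation gives 2.17 Å; for N7-C9 eight of ten of the card's reactions have 1.88 Å to 2.10 Å, the card estimates 2.02 Å, and the calculation gives 1.99 Å. Which of the two forming bonds is the longer, the estimate has right: N1-C4.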